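What is actually there, before anything is claimed? At the reactant end of the path stand two molecules, `[CH2-:5]/[N+:4](C)=[CH:6]\[C:8](C)=[O:1]` and `[CH2:2]=[CH:7][Se]C`. In the first, N4 carries a methyl group and the formal positive charge; it is joined to C5, a methylene end with the formal negative charge, and by a double bond to C6. C6 carries C8, the carbonyl carbon of an acetyl group, and O1 is the oxygen of that carbonyl. In the second, C7 and C2 are joined by a double bond; C7 carries a methylseleno group, and C2 is a bare methylene end.

As drawn, from left to right, this step is a 1,3-dipolar cycloaddition of an azomethine ylide to an alkene.

What must change to get from there to `C[Se][C@H:7]1[CH2:2][C@@H:6]([C:8](C)=[O:1])[N:4](C)[CH2:5]1`? That molecule holds a ring of five atoms, one of them nitrogen. Reading the labels around the ring, C5 is now bonded to C7, and C6 to C2. Two bonds form, C6-C2 and C5-C7, and none breaks. C2-C7 and N4-C6 each drop to a single bond. The acetyl group stays on C6, and the methylseleno group stays on C7.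

The drawings settle that much and no more. Three things still have to be known. Where on the path does the transition state lie? How high is it? And do C6-C2 and C5-C7 change together or one after the other?

Numbers need terms. Throughout, energies are given in electronic energy at B3LYP-D3(BJ)/def2-SVP in the gas phase, unless something else is named, and a barrier is counted from the complex of the two partners. The transition state computed for this step is the exo one; the endo one lies lower in energy. As for the bonds, bond orders are Wiberg bond orders in the IAO basis.

Take the position first. The transition state comes at 40% of the stretch of the path in which the bonds change. A percentage alone leaves open how to grade that position, and the bonds themselves are the thing to ask. Judged by how far the bond changes have come, the transition state is early.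

What does the climb to that saddle point cost? The calculation gives a barrier in electronic energy above the complex of the two partners at B3LYP-D3(BJ)/def2-SVP in the gas phase that comes to 10.7 kcal/mol. Right beside it stands a barrier in electronic energy above the complex of the two partners at ωB97M-V/def2-TZVP//B3LYP-D3(BJ)/def2-SVP in the gas phase that comes to 13.0 kcal/mol.

Next comes the far side of the saddle point. The thing to watch is the pair of distances that will become the new bonds, each with its bond order. Past the saddle point, at 50% of the stretch of the path in which the bonds change the electronic energy at B3LYP-D3(BJ)/def2-SVP in the gas phase is 9.1 kcal/mol above the complex of the two partners, with C6-C2 at 2.38 Å (bond order 0.37), C5-C7 at 2.04 Å (0.56).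

What of the sequence? A sceptic wants the shape of the whole change and each bond's midway mark. Along the path the bonds change in one stage. C6-C2 is half changed at 60% of the stretch of the path in which the bonds change, and C5-C7 is half changed at 47% of that stretch.

Then the same pair of distances once more, toward the close of the stretch, with the energy beside them. At 96% of the stretch of the path in which the bonds change the electronic energy at B3LYP-D3(BJ)/def2-SVP in the gas phase is 24.4 kcal/mol below the complex of the two partners, with C6-C2 at 1.80 Å (bond order 0.84), C5-C7 at 1.57 Å (0.96). At 96% of that stretch the path is not yet at its end: the energy there lies 11.7 kcal/mol above the minimum at the product end of the path. The calculation assigns the step a -36.1 kcal/mol reaction energy in electronic energy between the minima at the two ends of the path at B3LYP-D3(BJ)/def2-SVP in the gas phase. For steps of this kind the more reliable ωB97M-V/def2-TZVP puts the reaction energy about 9 kcal/mol lower than B3LYP-D3(BJ)/def2-SVP does, which would make it about -45 kcal/mol for this step.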